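The question asks which bonds change in the step `[H]/[N:1]=[C:5](\C)[C:3](=C)[C:7](N)=O>>C=[C:3]=[C:5](C)[NH:1][C:7](N)=O` and where its barrier stands among its like. In the reactant, `[H]/[N:1]=[C:5](\C)[C:3](=C)[C:7](N)=O`, the nitrogen N1 carries one hydrogen and is double-bonded to C5. C5 carries a methyl group and is single-bonded to C3. C3 carries a terminal methylene group through a double bond, and its remaining neighbour is C7, the carbonyl carbon of a primary amide group, which bears the oxygen and an amino group. The reacting atoms therefore lie along one open chain, N1, C5, C3, C7, with N1 and C7 at its two ends. What is called its class here: steps of two public data sets, computed anew, whose bonds form, break and change in order between the same elements and in the same pattern as this one's. The step carries the amide group from carbon to nitrogen. The C7-N1 bond forms, joining the two ends of the chain, and the C7-C3 bond breaks. C7 keeps its oxygen and its amino group and exchanges C3 for N1 as its third partner. In the same step, C3-C5 rises to a double bond and C5-N1 drops to a single bond. At the saddle point, the reacting atoms N1, C5, C3 and C7 form a ring of four atoms. The methyl group stays on C5, the methylene group stays on C3, and the hydrogen stays on N1. The product is `C=[C:3]=[C:5](C)[NH:1][C:7](N)=O`. In it, C3 stands between two double bonds, one to its methylene carbon and one to C5, as in an allene. N1 now bears C5, C7 and its hydrogen, and C7 is the carbonyl carbon of a urea. The geometries come from B3LYP-D3(BJ)/def2-SVP; the barriers, electronic energies in the gas phase, count from the minimum at the reactant end of the path. This step's barrier reads 68.9 kcal/mol at M06-2X/def2-TZVP and 68.3 kcal/mol at ωB97M-V/def2-TZVP, a move by -0.6 kcal/mol. Its class, 282 steps computed alike, has a median of -0.1 kcal/mol for that change, with eight of ten from -0.8 kcal/mol to +1.0 kcal/mol: this step lies inside that span. The class's median move, -0.1 kcal/mol, is small: what counts on a next step of this class computed alike is the allowance: the barrier at M06-2X/def2-TZVP with the median added came within 1.1 kcal/mol of the barrier at ωB97M-V/def2-TZVP in eight of ten or more of these steps. For this step too the sum came within the allowance: 68.8 kcal/mol, 0.5 kcal/mol from its barrier at ωB97M-V/def2-TZVP; taken as it is, the barrier at M06-2X/def2-TZVP misses that at ωB97M-V/def2-TZVP by 0.6 kcal/mol; this step is one of the 282 steps counted.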